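Seeing `C[C:3](C)=[S+:1][O-:6].C[C:2]#[C:4]c1cc(F)cc(F)c1>>C[C:3]1(C)[S:1][O:6][C:4](c2cc(F)cc(F)c2)=[C:2]1C`, the forecaster thought at once of a three-atom dipole meeting a two-atom partner.

The step drawn here, read from left to right, is a 1,3-dipolar cycloaddition of a sulfine (a thiocarbonyl oxide) to an alkyne.

Partner A is `C[C:3](C)=[S+:1][O-:6]`, which bears S1, C3 and O6, and partner B is `C[C:2]#[C:4]c1cc(F)cc(F)c1`, which bears C2 and C4. C3 bears two methyl groups, C4 bears the difluorophenyl ring and C2 bears a methyl group. C3-C2 and O6-C4 are the two bonds that form, and they close a ring of five atoms with S1.

How long would the forming bonds be at the saddle point? The forecaster reasoned that pushing C3 onto C2 would place incipient negative charge on C4, where the aryl ring could delocalise it. O6 should then close onto C4, and the forecaster expected the oxygen-carbon bond to be the longer of the two. Both forming bonds should still be long at that point.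

How high should the barrier be? The forecaster reasoned that the alkyne must bend both substituents back to form the ring. It thought the two methyl groups on C3 would hamper the approach and raise the barrier above that of a simple alkene partner. It also expected the polarised dipole to be reactive and the aryl ring to lower the empty orbital of the alkyne. The forecaster judged that these arguments would offset each other in part.

What would the transition state look like? The forecaster concluded from the long bonds that it would be central.

What lies between the two ends of the path? A search reaches a saddle point with a single imaginary frequency of 391i cm-1, and the path has a single stage.

Now the carbon-carbon bond. The path ends with a C3-C2 distance of 1.53 Å at the product end of the path, and the transition state has a C3-C2 distance of 2.17 Å at the transition state. The forecast of 2.18 Å for C3-C2 is 0.01 Å longer than the calculated value and counts as a hit.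

The oxygen end comes next. The other new bond finishes with an O6-C4 distance of 1.37 Å at the product end of the path, and the transition state has an O6-C4 distance of 2.27 Å at the transition state. The forecast of 2.42 Å for O6-C4 is 0.15 Å longer than the calculated value and counts as a hit.

How far have the bonds come at that point? By bond order is meant the Wiberg bond order in the IAO basis, by charge the IAO charge, at B3LYP-D3(BJ)/def2-SVP. The optimised structure has C3-C2 with a bond order of 0.38 at the transition state and O6-C4 with a bond order of 0.24. C3-C2 has made 38% of its change in bond order, and O6-C4 has made 23% of its change in bond order. On average the two forming bonds stand at 30% of their change in bond order. The blind forecast that the transition state would be central does not hold: the saddle point is early.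

And the bonds of the dipole and the alkyne? The same structure carries C3-S1 with a bond order of 1.26 at the transition state, C2-C4 with a bond order of 2.36 and S1-O6 with a bond order of 1.17.

What moves in the imaginary mode? Of the stretching of the two forming bonds in the imaginary mode, C3-C2 makes up 71%, and of the stretching of the two forming bonds in the imaginary mode, O6-C4 makes up 29%. Along the path C3-C2 changes before O6-C4. The saddle point carries a synchronicity of 0.74 at the transition state.

What separates the frontier orbitals of the two partners? The calculation sets a gap of 5.1 eV from the HOMO of partner A to the LUMO of partner B at B3LYP-D3(BJ)/def2-SVP beside a gap of 4.9 eV from the HOMO of partner B to the LUMO of partner A at B3LYP-D3(BJ)/def2-SVP.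

The energies remain. Unless something else is named, an energy here is an electronic energy at ωB97M-V/def2-TZVP on geometries from B3LYP-D3(BJ)/def2-SVP in the gas phase, and a barrier is counted from the complex of the two partners. The step comes with a reaction energy in electronic energy between the minima at the two ends of the path at ωB97M-V/def2-TZVP//B3LYP-D3(BJ)/def2-SVP in the gas phase that comes to -40.6 kcal/mol. The climb to the saddle point comes out as a barrier of 30.5 kcal/mol in electronic energy above the complex of the two partners at ωB97M-V/def2-TZVP//B3LYP-D3(BJ)/def2-SVP in the gas phase. The blind forecast of 23.0 kcal/mol for the barrier in electronic energy above the complex of the two partners at ωB97M-V/def2-TZVP//B3LYP-D3(BJ)/def2-SVP in the gas phase lies 7.5 kcal/mol under the calculated value.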